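In the reactant `C[CH:4]([NH2:7])[CH2:8][O:2]O` two neighbouring carbons carry the groups that matter. C4 bears a methyl group, a hydrogen and the amino nitrogen N7. C8 is a methylene carbon that holds O2, the inner oxygen of a hydroperoxy group. In the product `C[CH:4]([O:2]O)[CH2:8][NH2:7]` the two groups have changed places. Two bonds form, C8-N7 and C4-O2, and two bonds break, C8-O2 and C4-N7. No hydrogen moves and nothing leaves the molecule. The reacting atoms C4, N7, C8 and O2 make up a ring of four atoms at the transition state.

From the structures alone the forecaster reasoned that both migrating atoms would have to bridge the link between C4 and C8 at once. It reasoned that no outside partner and no pi system would be there to help, so the barrier should be very large. The forecaster thought that the lone pair on N7 could reach over to C8 while the nitrogen still kept its hold on C4, so the new bond to nitrogen should change before the old one. The oxygen was thought to be the poorer bridging atom, and its transfer was expected to come once the nitrogen had committed itself. The forecaster concluded that the path should therefore show two stages, a bridging of nitrogen and then a transfer of oxygen. The forecaster judged that reactant and product would lie close in energy, so the transition state should sit midway.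

Two conventions are needed to follow the path. For the bonds, charges are IAO charges and bond orders are Wiberg bond orders in the IAO basis. For the energies, unless something else is named, an energy here is an electronic energy at B3LYP-D3(BJ)/def2-SVP in the gas phase, and a barrier is counted from the minimum at the reactant end of the path.

The place to look on the reactant side is C8, where one substituent leaves and the other arrives: at 27% of the stretch of the path in which the bonds change the electronic energy at B3LYP-D3(BJ)/def2-SVP in the gas phase is 63.9 kcal/mol above the minimum at the reactant end of the path, with C8-N7 at 1.89 Å (bond order 0.35), C4-O2 at 2.46 Å (0.02), C8-O2 at 2.04 Å (0.51), C4-N7 at 1.51 Å (0.91). Where each of the two bonds at C8 passes its midpoint is given by the calculation: C8-O2 reaches half of its change at 28% of the stretch of the path in which the bonds change, and C8-N7 reaches half of its change at 37% of that stretch.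

What stands at the top of the profile? There the transition state lies at 51% of that stretch. On its position: the blind forecast that the transition state would be central holds: judged by how far the bond changes have come, the transition state is central. The climb to this point comes out as an 81.3 kcal/mol barrier in electronic energy above the minimum at the reactant end of the path at B3LYP-D3(BJ)/def2-SVP in the gas phase. A single-point energy on the same geometries yields a 78.4 kcal/mol barrier in electronic energy above the minimum at the reactant end of the path at ωB97M-V/def2-TZVP//B3LYP-D3(BJ)/def2-SVP in the gas phase. As for the height, the blind forecast of 70.0 kcal/mol for the barrier in electronic energy above the minimum at the reactant end of the path at B3LYP-D3(BJ)/def2-SVP in the gas phase was 11.3 kcal/mol too low.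

Beyond the top the attention shifts to C4, the carbon that gives up nitrogen and takes on oxygen. For the two bonds at this carbon, C4-N7 reaches half of its change at 61% of the stretch of the path in which the bonds change, and C4-O2 reaches half of its change at 73% of that stretch. Turning to the sequence of the two bonds to nitrogen: the blind forecast that C8-N7 would change before C4-N7 along the path holds: along the path C4-N7 lags behind C8-N7. Across the two carbons, along the path C4-O2 lags behind C8-O2. The blind forecast that the path would run in two stages does not hold: the path runs in one stage.

What remains to be seen is how the four atoms stand near the product end of the stretch, with the nitrogen on C8 and the oxygen settling on C4: at 96% of the stretch of the path in which the bonds change the electronic energy at B3LYP-D3(BJ)/def2-SVP in the gas phase is 30.3 kcal/mol above the minimum at the reactant end of the path, with C8-N7 at 1.46 Å (bond order 0.99), C4-O2 at 1.73 Å (0.78), C8-O2 at 2.44 Å (0.01), C4-N7 at 2.20 Å (0.07).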